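Bonds that have to change in `CO[C:6]1=[CH:7][C@H:3](C(C)C)[C:4]1=O>>CO[C:6](/[CH:7]=[CH:3]/C(C)C)=[C:4]=O`: C4-C3 breaks, C4-C6 rises to a double bond, C7-C3 rises to a double bond, and C6-C7 drops to a single bond. Reading the left side: the four-membered ring is C3, C4, C6 and C7. C4 carries the carbonyl oxygen, C6 the methoxy group, C3 the isopropyl group and one hydrogen, and C7 one hydrogen. On the right no ring is left: C6 bears the methoxy group and is doubly bonded to C4, C4 is doubly bonded to its oxygen, C7 and C3 share a double bond, and the isopropyl group stays on C3. The step drawn here, read from left to right, is an electrocyclic ring opening of a cyclobutenone to a vinylketene.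

As for geometry: the saddle point and the minima on both sides were optimised at B3LYP-D3(BJ)/def2-SVP, and each other level named below is a single point on those structures. What I want to pin down for later: what does each swap of single-point level do to the barrier, and by how much? What does the dispersion term do on its own? And what does the reaction energy look like across the same levels? Convention for everything below: the level is B3LYP-D3(BJ)/def2-SVP in the gas phase and the energies are given in electronic energy, unless something else is named; a barrier is counted from the reactant at its lowest located minimum.

Start with the dispersion term: at B3LYP-D3(BJ)/def2-SVP, in electronic energy, the D3(BJ) dispersion term moves the barrier, counted from the reactant at its lowest located minimum, by 0.2 kcal/mol, which counts as about the same. Next, the same functional with another basis set: in electronic energy in the gas phase, the change from B3LYP-D3(BJ)/def2-SVP to B3LYP-D3(BJ)/6-31G(d)//B3LYP-D3(BJ)/def2-SVP moves the barrier, counted from the reactant at its lowest located minimum, by 0.5 kcal/mol, which counts as about the same. Now a different functional and a different basis set together: in electronic energy in the gas phase, the change from B3LYP-D3(BJ)/def2-SVP to M06-2X/6-311+G(d,p)//B3LYP-D3(BJ)/def2-SVP raises the barrier, counted from the reactant at its lowest located minimum, by 3.1 kcal/mol. That same functional on the basis set used a moment ago: in electronic energy in the gas phase, the change from B3LYP-D3(BJ)/def2-SVP to M06-2X/6-31G(d)//B3LYP-D3(BJ)/def2-SVP raises the barrier, counted from the reactant at its lowest located minimum, by 4.5 kcal/mol.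

Now the barriers themselves, in the same order. The reference point for every swap above is a barrier of 30.4 kcal/mol in electronic energy above the reactant at its lowest located minimum at B3LYP-D3(BJ)/def2-SVP in the gas phase. Next to it stands a barrier of 30.2 kcal/mol in electronic energy above the reactant at its lowest located minimum at B3LYP/def2-SVP//B3LYP-D3(BJ)/def2-SVP in the gas phase. The basis-set swap brings a barrier of 29.9 kcal/mol in electronic energy above the reactant at its lowest located minimum at B3LYP-D3(BJ)/6-31G(d)//B3LYP-D3(BJ)/def2-SVP in the gas phase. The third single point carries a barrier of 33.5 kcal/mol in electronic energy above the reactant at its lowest located minimum at M06-2X/6-311+G(d,p)//B3LYP-D3(BJ)/def2-SVP in the gas phase. The fourth carries a barrier of 34.9 kcal/mol in electronic energy above the reactant at its lowest located minimum at M06-2X/6-31G(d)//B3LYP-D3(BJ)/def2-SVP in the gas phase.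

Last question, the two ends of the drawn step, with the levels in the same order. The step comes with a reaction energy of 10.9 kcal/mol in electronic energy between the separate, relaxed molecules of the two sides at B3LYP-D3(BJ)/def2-SVP in the gas phase. Beside it stand a reaction energy of 9.7 kcal/mol in electronic energy between the separate, relaxed molecules of the two sides at B3LYP/def2-SVP//B3LYP-D3(BJ)/def2-SVP in the gas phase and a reaction energy of 11.7 kcal/mol in electronic energy between the separate, relaxed molecules of the two sides at B3LYP-D3(BJ)/6-31G(d)//B3LYP-D3(BJ)/def2-SVP in the gas phase. The closing pair is a reaction energy of 11.6 kcal/mol in electronic energy between the separate, relaxed molecules of the two sides at M06-2X/6-311+G(d,p)//B3LYP-D3(BJ)/def2-SVP in the gas phase and a reaction energy of 13.9 kcal/mol in electronic energy between the separate, relaxed molecules of the two sides at M06-2X/6-31G(d)//B3LYP-D3(BJ)/def2-SVP in the gas phase.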